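`C[C:2](N/[CH:3]=[CH:4]/C)=[O:5]`

The bonds change in a ring of four atoms at the saddle point: C2, C3, C4 and O5. The starting material is `C[C:2](N/[CH:3]=[CH:4]/C)=[O:5]`, an open chain in which the carbonyl carbon C2 is tied through nitrogen to the alkene carbon C3. C3 is doubly bonded to C4, which carries a methyl group, and C2 is doubly bonded to O5. The product is `C[C:2]12N[CH:3]1[CH:4](C)[O:5]2`. Reading one drawing against the other, C2-C3 forms and C4-O5 forms. C3-C4 drops to a single bond, and C2-O5 drops to a single bond as well. In the product the nitrogen sits in a three-membered ring with C2 and C3, and O5 sits in a four-membered ring with C2, C3 and C4. The two rings share the C2-C3 bond.

For somebody who wants to make things, the questions are plain. How high is the climb from the open chain to this saddle point? How much energy separates the bicyclic product from the starting material? And how much does the answer move when the same structures are handed to another functional and another basis set?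

A word on bookkeeping comes before any energy: barriers are counted from the minimum at the reactant end of the path; unless something else is named they are given in electronic energy, in the gas phase, at B3LYP-D3(BJ)/def2-SVP. The saddle point and the two minima beside it were located at that level, and each further level is a single point on those structures.

For the climb the calculation gives a barrier of 91.6 kcal/mol in electronic energy above the minimum at the reactant end of the path at B3LYP-D3(BJ)/def2-SVP in the gas phase. For the distance between the two ends it gives a reaction energy of 51.1 kcal/mol in electronic energy between the minima at the two ends of the path at B3LYP-D3(BJ)/def2-SVP in the gas phase.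

What does the dispersion term do here? With the same functional and the same basis set the calculation gives a barrier of 92.4 kcal/mol in electronic energy above the minimum at the reactant end of the path at B3LYP/def2-SVP//B3LYP-D3(BJ)/def2-SVP in the gas phase. Put as a shift, at B3LYP-D3(BJ)/def2-SVP, in electronic energy, the D3(BJ) dispersion term moves the barrier, counted from the minimum at the reactant end of the path, by 0.8 kcal/mol, which counts as about the same. The matching value for the two ends is a reaction energy of 51.5 kcal/mol in electronic energy between the minima at the two ends of the path at B3LYP/def2-SVP//B3LYP-D3(BJ)/def2-SVP in the gas phase.

Next comes another functional with another basis set. Here the calculation gives a barrier of 89.4 kcal/mol in electronic energy above the minimum at the reactant end of the path at M06-2X/def2-TZVP//B3LYP-D3(BJ)/def2-SVP in the gas phase. Against the starting level, going from B3LYP-D3(BJ)/def2-SVP to M06-2X/def2-TZVP//B3LYP-D3(BJ)/def2-SVP, in electronic energy in the gas phase, lowers the barrier, counted from the minimum at the reactant end of the path, by 2.1 kcal/mol. For the product the calculation gives a reaction energy of 43.6 kcal/mol in electronic energy between the minima at the two ends of the path at M06-2X/def2-TZVP//B3LYP-D3(BJ)/def2-SVP in the gas phase.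

The remaining functional keeps that second basis set. The calculation gives a barrier of 86.8 kcal/mol in electronic energy above the minimum at the reactant end of the path at ωB97M-V/def2-TZVP//B3LYP-D3(BJ)/def2-SVP in the gas phase, and for the two ends a reaction energy of 43.7 kcal/mol in electronic energy between the minima at the two ends of the path at ωB97M-V/def2-TZVP//B3LYP-D3(BJ)/def2-SVP in the gas phase. As for the shift, going from B3LYP-D3(BJ)/def2-SVP to ωB97M-V/def2-TZVP//B3LYP-D3(BJ)/def2-SVP, in electronic energy in the gas phase, lowers the barrier, counted from the minimum at the reactant end of the path, by 4.8 kcal/mol.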